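Start with the bonds to be made and broken in `[N-:6]=[N+:4]=[O:7].CCOC[C:9]#[CH:2]>>CCOC[c:9]1[o:7][n:4][n:6][cH:2]1`: O7-C9 and N6-C2 have to form. As drawn, from left to right, this step is a 1,3-dipolar cycloaddition of nitrous oxide to an alkyne. What do you have on the left? Nitrous oxide is a chain of three atoms, N6, N4 and O7, drawn with a double bond on each side of N4; N4 bears the positive charge and N6 the negative one. Its partner is an alkyne: C2 carries one hydrogen, and C9 carries a methylene group bound to the oxygen of an ethoxy group. What do you have on the right? A neutral ring of five atoms, running C9, O7, N4, N6, C2. And what has to break? No pair of atoms comes apart: the triple bond between C9 and C2 is gone, with both atoms still joined in the ring, and O7-N4 drops to a single bond. The comparison is of electronic energies in the gas phase; the two levels differ in how the energy is computed, not in the structures: the geometries are those of B3LYP-D3(BJ)/def2-SVP; a reaction energy is the difference between the separate, relaxed molecules of the two sides. This step's reaction energy reads -43.6 kcal/mol at M06-2X/def2-TZVP and -46.8 kcal/mol at ωB97M-V/def2-TZVP; that is a shift of -3.2 kcal/mol. Among the 119 steps counted for this class, the median shift is -3.3 kcal/mol, with eight of ten between -3.9 kcal/mol and -3.0 kcal/mol; this step is among those counted and lies inside that span. For a further step in this class, take 3.3 kcal/mol off the value at M06-2X/def2-TZVP, and the result estimates that step's reaction energy at ωB97M-V/def2-TZVP; 0.6 kcal/mol is the margin, that span's farthest reach from its median; that margin is on the change of level alone. For this step the rule yields -43.6 kcal/mol less 3.3 kcal/mol, that is -46.9 kcal/mol, where ωB97M-V/def2-TZVP gives -46.8 kcal/mol; the two values lie 0.1 kcal/mol apart, inside the margin; the rule aside, 3.2 kcal/mol separates the value at M06-2X/def2-TZVP from the value at ωB97M-V/def2-TZVP.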